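In `CC(=O)[C@@:3]1([O:6][C:9](C)=[O:7])CCCC[CH2:4]1>>C[C:9]([OH:7])=[O:6].CC(=O)[C:3]1=[CH:4]CCCC1`, H4-O7 has to be made, and H4-C4 and C3-O6 have to be broken. The step drawn here, read from left to right, is an ester pyrolysis (syn elimination of an acid from a carboxylic or carbonic ester). On the left stands one molecule, a six-membered carbocycle whose ring atom C3 carries two groups: an acetyl group, joined through its carbonyl carbon, and an acetate group, joined through O6. Within that acetate group, O6 is singly bonded to C9, and C9 bears a methyl group and the carbonyl oxygen O7. C4 is the ring methylene next to C3, and H4 is one of its two hydrogens. On the right stand two molecules. One is acetic acid, in which C9 bears a methyl group, the hydroxyl oxygen O7 with the former H4 on it, and the carbonyl oxygen O6. The other is a cyclohexene with its double bond between C3 and C4, where C3 bears the acetyl group and C4 bears one hydrogen. H4 passes from C4 to O7. C4-C3 rises to a double bond. O6-C9 rises to a double bond, and C9-O7 drops to a single bond. Both levels are run on one set of geometries, from B3LYP-D3(BJ)/def2-SVP; all energies are electronic energies in the gas phase; by reaction energy is meant the difference between the separate, relaxed molecules of the two sides. For this step the calculation gives a reaction energy of 7.7 kcal/mol at B3LYP/def2-SVP and of 15.4 kcal/mol at B3LYP-D3(BJ)/def2-SVP: the reaction energy shifts by +7.7 kcal/mol. In this class, with 220 steps counted, the shift has its median at +4.8 kcal/mol; +3.9 kcal/mol to +6.5 kcal/mol holds eight of ten; this step, one of those counted, lies over that span. For a further step in this class, the estimate of the reaction energy at B3LYP-D3(BJ)/def2-SVP is the value at B3LYP/def2-SVP plus 4.8 kcal/mol, give or take 1.7 kcal/mol (how far that span reaches from its median); it is the shift's spread that the margin measures: how near either level comes to the true value is another matter. This step by the rule: 7.7 kcal/mol plus 4.8 kcal/mol comes to 12.5 kcal/mol; the calculation at B3LYP-D3(BJ)/def2-SVP has 15.4 kcal/mol, 2.9 kcal/mol away, outside the margin.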